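Start with what sits on and next to the reacting carbons in `CS(=O)(=O)[C:7]([CH:1]=[CH2:2])=[CH2:5].N#C[C:9]#[C:6]C#N>>CS(=O)(=O)[C:7]1=[CH:1][CH2:2][C:9](C#N)=[C:6](C#N)[CH2:5]1`.

As drawn, from left to right, this step is a Diels-Alder reaction with an alkyne as the dienophile.

The left-hand molecule, `[CH2:2]=[CH:1][C:7](=[CH2:5])S(C)(=O)=O`, is the diene: four carbons in a row, C2, C1, C7 and C5, with a double bond between C2 and C1, a single bond between C1 and C7, and a double bond between C7 and C5. Its two ends, C2 and C5, are methylene ends, each carrying two hydrogens and nothing else. C1 carries one hydrogen. C7, an inner carbon of the diene, carries the methylsulfonyl group, attached through sulfur, with two oxygens and a methyl group on that sulfur. C7 is bonded directly to C5, while C1 stands between C7 and C2.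

The right-hand molecule, `N#C[C:9]#[C:6]C#N`, is the alkyne: a triple bond between C9 and C6, with one cyano group and no hydrogen on each of these two carbons. C9 and C6 bear the same group, so the alkyne is symmetric as drawn.

Two bonds form: C2-C9 and C5-C6. At the saddle point the reacting atoms C2, C1, C7, C5, C6 and C9 form a ring of six atoms. C1-C7 rises to a double bond. C2-C1 drops to a single bond, and so does C7-C5. C9-C6 drops to a double bond.

What is new in the product, `CS(=O)(=O)[C:7]1=[CH:1][CH2:2][C:9](C#N)=[C:6](C#N)[CH2:5]1`, is a six-membered carbon ring holding two double bonds, C1-C7 and C9-C6. C2 and C5 are now ring methylene carbons, C7 bears the methylsulfonyl group, and C9 and C6 each bear a cyano group.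

Counted from the separated molecules; in this class two molecules meet at the saddle point; all at B3LYP-D3(BJ)/def2-SVP in the gas phase, the geometries and harmonic frequencies too.

The energy that vibrations keep at absolute zero, the zero-point energy, differs between starting point and saddle point: that difference is added.

11.7 kcal/mol in electronic energy, 12.3 kcal/mol with zero-point energy: a correction of +0.6 kcal/mol.

Four in five of 78 counted reactions of the class show a correction from +0.6 kcal/mol to +1.2 kcal/mol, median +1.0 kcal/mol.

A margin of 0.4 kcal/mol around the electronic barrier plus 1.0 kcal/mol took in at least four in five of these reactions: keep it for a further reaction.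

11.7 kcal/mol plus 1.0 kcal/mol makes 12.7 kcal/mol; computed: 12.3 kcal/mol; the gap, 0.4 kcal/mol, lies inside the margin.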